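The diene `[CH2:9]=[CH:2]/[CH:3]=[CH:5]/Cl` carries a chlorine atom on its terminal carbon C5, and its other end, C9, is a plain methylene end. The dienophile `O=C1[CH:7]=[CH:4]C(=O)N1` is a five-membered imide ring with a carbonyl group on each of the two carbons C4 and C7 of its double bond. The reaction as drawn is `Cl/[CH:5]=[CH:3]/[CH:2]=[CH2:9].O=C1NC(=O)[CH:4]=[CH:7]1>>O=C1NC(=O)[C@@H:4]2[C@H:5](Cl)[CH:3]=[CH:2][CH2:9][C@H:7]12`. C9-C7 forms, C5-C4 forms, and a new ring of six atoms closes beside the imide ring. In the same step C3-C5, C9-C2 and C7-C4 each drop to a single bond, while C2-C3 rises to a double bond. The methyl member, `C/[CH:5]=[CH:3]/[CH:2]=[CH2:9].O=C1NC(=O)[CH:4]=[CH:7]1>>C[C@H:5]1[CH:3]=[CH:2][CH2:9][C@H:7]2C(=O)NC(=O)[C@@H:4]12`, differs in one group: a methyl group stands on C5 in place of the chlorine atom. The change sits on an atom that gains a bond. Both members pass through an endo transition state with a ring of six reacting atoms.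

From these structures the forecaster reasoned that the comparison would come down to how each group would change the diene at C5. It reasoned that the methyl group would put extra electron density on C5 and would strengthen the charge-transfer interaction with the dienophile. The forecaster thought that the chlorine atom would pull density from the same carbon about as strongly as its lone pairs would donate it. The chloro diene should then be no more nucleophilic than the parent diene. The forecaster assumed that neither group would sit in a decisive spot and that the chloro diene would not be strongly deactivated. The forecaster expected the methyl member to have the lower barrier, and it guessed the size of the gap as well.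

Unless something else is named, an energy here is an electronic energy at ωB97M-V/def2-TZVP on geometries from B3LYP-D3(BJ)/def2-SVP in the gas phase and a barrier is counted from the separated molecules. The blind forecast that the methyl member would have the lower barrier holds: the barrier in electronic energy above the separated molecules at ωB97M-V/def2-TZVP//B3LYP-D3(BJ)/def2-SVP in the gas phase for the methyl member, 11.1 kcal/mol, is lower than that for the chloro member, 13.6 kcal/mol. On the size of the difference, the blind forecast of 1.5 kcal/mol for the gap by which the methyl member would lie below the other, both barriers taken in electronic energy above the separated molecules at ωB97M-V/def2-TZVP//B3LYP-D3(BJ)/def2-SVP in the gas phase, came out 1.0 kcal/mol too small, which counts as a hit. Going from the methyl group to the chlorine atom on C5, the barrier in electronic energy above the separated molecules at ωB97M-V/def2-TZVP//B3LYP-D3(BJ)/def2-SVP in the gas phase of the chloro member lies 2.5 kcal/mol above that of the methyl member.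

The transition states come next. Bond orders are Wiberg bond orders in the IAO basis and charges are IAO charges, at B3LYP-D3(BJ)/def2-SVP. The transition state is early in both members. The group stands on C5. The bond to ask about is C5-C4, and then C9-C7, at the other end of the diene. The two members are about the same in the share of its change in bond order that C9-C7 has made, the share of its change in bond order that C5-C4 has made, the charge on C9, the charge on C7 and the charge on C4, all at the transition state. At C5 itself, the carbon that bears the group, the charge on C5 at the transition state of the chloro member, -0.12 e, is more negative than that at the transition state of the methyl member, -0.07 e.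

The step ends in `O=C1NC(=O)[C@H:7]2[CH2:9][CH:2]=[CH:3][C@@H:5](Cl)[C@@H:4]12` for the chloro member and in `C[C@H:5]1[CH:3]=[CH:2][CH2:9][C@H:7]2C(=O)NC(=O)[C@@H:4]12` for the methyl member, each with C2-C3 as the double bond of the new ring. For the energy between the two ends of the step, the reaction energy in electronic energy between the separate, relaxed molecules of the two sides at ωB97M-V/def2-TZVP//B3LYP-D3(BJ)/def2-SVP in the gas phase for the methyl member, -47.4 kcal/mol, is lower than that for the chloro member, -45.5 kcal/mol. Finally, the barrier in electronic energy above the separated molecules at B3LYP-D3(BJ)/def2-SVP in the gas phase for the chloro member, 6.6 kcal/mol, is higher than that for the methyl member, 4.4 kcal/mol.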